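Look at what is drawn and start with the groups on the reacting atoms: `CC[n:1]1[n:2][c:7](C)[o:6][c:5]1=O>>CC[N-:1][N+:2]#[C:7]C.O=[C:5]=[O:6]`. An ethyl group sits on N1, a methyl group sits on C7, and C5 carries an exocyclic carbonyl oxygen. N2 and O6 carry no group at all. As drawn, from left to right, this step is a loss of carbon dioxide from a 1,3,4-oxadiazol-2(3H)-one to a nitrile imine.

Now walk round the reactant with me. It is a five-membered ring made of two nitrogens, two carbons and one oxygen. Going round, you pass N1, N2, C7, O6 and C5, and C5 closes back onto N1. What are the neighbours of N1? The ethyl group, N2 and C5. And those of C7? The methyl group, N2 and O6. C5 is the carbonyl carbon, bonded to N1, to O6 and to its exocyclic oxygen, while O6 bridges C5 and C7.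

Which bonds must go? Compare the two sides of the arrow. The carbon dioxide on the right holds C5, O6 and the exocyclic oxygen, so that unit of three atoms has to come out of the ring. Two ring bonds tie it in: C7-O6 and N1-C5. Both of them break, one at each end of the unit. Does any new pair of atoms become bonded? No: every bond on the right joins atoms that are already neighbours on the left.

What remains of the ring? An open chain, which you can read from one end to the other: the ethyl group, N1, N2, C7 and the methyl group. The two nitrogens stay bonded to each other. C7-N2 is drawn as a triple bond in the product, with a positive formal charge on N2 and a negative formal charge on N1. In the departing molecule, C5-O6 rises to a double bond, and C5 is bonded to its two oxygens and to nothing else.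

Counted from the minimum at the reactant end of the path, the energies are electronic, at B3LYP-D3(BJ)/def2-SVP in the gas phase; how far a bond has come is measured by the share made of its change in Wiberg bond order from end to end of the path. The barrier comes to 54.9 kcal/mol, the reaction energy to +43.9 kcal/mol. The saddle point in numbers: C7-O6 2.48 Å (bond order 0.11) and N1-C5 1.67 Å (bond order 0.61). At the saddle point the two breaking bonds have come 69% of their way on the mean; its class, 89 steps computed alike, has a median of 70%, with eight of ten from 68% to 70%: this step lies at the lower edge of that span, within a point of its end. These steps split at their median reaction energy, +38.3 kcal/mol: the less uphill half has its saddle points at a median of 70%, the other half at 69%: within a point of each other: in this class the two halves do not part; this step is of the more uphill half. Beside two other classes computed alike, from the most downhill on, each with its median reaction energy and the median of how far the bonds have come at its saddle points: a 1,3-dipolar cycloaddition of a nitrile oxide to a thiocarbonyl group, 64 steps: -35.4 kcal/mol, 23%; a Claisen-type [3,3]-sigmatropic rearrangement of an allyl vinyl or allyl aryl ether, sulfide or amine, 2,132 steps: -16.3 kcal/mol, 44%; this step's class, 89 steps: +38.3 kcal/mol, 70%. Over the steps of this step's class the bond in C7-O6's place is the further along at the saddle point in 99 of every 100, the one in N1-C5's place in 0; in 1 the two are level or no call can be made; in this step C7-O6 is the further along. Eight of ten or more of the steps of this step's class keep within 2 points of its median; allow for as much on a next step of the class. At the more reliable ωB97M-V/def2-TZVP the median reaction energy for the 1,3-dipolar cycloaddition of a nitrile oxide to a thiocarbonyl group would be about -45 kcal/mol in place of -35.4 kcal/mol.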